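Let us begin with what the drawing gives us. Here is the fluoro member: `C[C:2](=[CH2:9])[C:6](F)=[CH2:3].FC[CH:1]=[O:5]>>C[C:2]1=[C:6](F)[CH2:3][O:5][C@@H:1](CF)[CH2:9]1`. The 3-furyl member keeps the diene `[CH2:9]=[C:2](C)[C:6](=[CH2:3])F` and brings in the aldehyde `[O:5]=[CH:1]Cc1ccoc1`. On the diene, a fluorine sits on C6 and a methyl group on C2, while C3 and C9 are bare methylene ends. On the aldehyde, C1 carries a hydrogen and a methylene. Two bonds form, C9-C1 and C3-O5, and a ring of six atoms closes. C1-O5, C2-C9 and C3-C6 drop to single bonds and C2-C6 rises to a double bond.

The one change lies on the methylene beside C1: it bears a fluorine in the fluoro member and a furan ring in the 3-furyl member. The varied group therefore stands on the carbon next to an atom that gains a bond.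

From the structures, the forecaster reasoned that anything pulling density from C1 and O5 would lower the empty orbital of the carbonyl and with it the barrier. Fluorine should pull density through the methylene and leave C1 more electron-poor. The furan ring should reach C1 only inductively, and it would be close to neutral or mildly donating. The forecaster expected the fluoro member to have the lower barrier, and it guessed a figure for the gap.

What follows is electronic energy at ωB97M-V/def2-TZVP on geometries from B3LYP-D3(BJ)/def2-SVP in the gas phase, with each barrier counted from the separated molecules, wherever nothing else is named. The members are compared by their exo transition states, and the endo ones are left out. As to the ranking of the pair, the blind forecast that the fluoro member would have the lower barrier holds: the barrier in electronic energy above the separated molecules at ωB97M-V/def2-TZVP//B3LYP-D3(BJ)/def2-SVP in the gas phase for the fluoro member, 25.6 kcal/mol, is lower than that for the 3-furyl member, 26.9 kcal/mol. The blind forecast of 1.5 kcal/mol for the gap by which the fluoro member would lie below the other, both barriers taken in electronic energy above the separated molecules at ωB97M-V/def2-TZVP//B3LYP-D3(BJ)/def2-SVP in the gas phase, came out 0.2 kcal/mol too large, which counts as a hit. From one member to the other, the barrier in electronic energy above the separated molecules at ωB97M-V/def2-TZVP//B3LYP-D3(BJ)/def2-SVP in the gas phase of the 3-furyl member lies 1.3 kcal/mol above that of the fluoro member.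

Now we look at each transition state, one forming bond at a time. By bond order is meant the Wiberg bond order in the IAO basis, by charge the IAO charge, at B3LYP-D3(BJ)/def2-SVP. The varied group stands next to C1. The bond to ask about is C9-C1, and we hold it against C3-O5. At the transition state of the fluoro member, C9-C1 is further along than C3-O5. Over on the other aldehyde, at the transition state of the 3-furyl member, C3-O5 is less advanced than C9-C1. Along the path, the transition state is central in both members. Across the pair, the two members are about the same in the C9-C1 distance, the C3-O5 distance, the charge on C9, the charge on C3, the charge on C1 and the charge on O5, all at the transition state.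

The step ends at the rings `CC1=C(F)CO[C@@H](CF)C1` and `CC1=C(F)CO[C@@H](Cc2ccoc2)C1`. There, the reaction energy in electronic energy between the separate, relaxed molecules of the two sides at ωB97M-V/def2-TZVP//B3LYP-D3(BJ)/def2-SVP in the gas phase for the fluoro member, -29.1 kcal/mol, is lower than that for the 3-furyl member, -27.1 kcal/mol. Last, at the geometry's own level, the barrier in electronic energy above the separated molecules at B3LYP-D3(BJ)/def2-SVP in the gas phase for the fluoro member, 19.2 kcal/mol, is lower than that for the 3-furyl member, 21.2 kcal/mol.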